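`[BH3-:9][NH3+:6].CS(=O)(=O)/[N:4]=[CH:3]/C`

In the imine, N4 bears a methylsulfonyl group and is doubly bonded to C3, which carries a methyl group and one hydrogen. In the amine borane, B9 and N6 each bear three hydrogens, with a formal negative charge on B9 and a formal positive charge on N6. The reaction as drawn is `[BH3-:9][NH3+:6].CS(=O)(=O)/[N:4]=[CH:3]/C>>[BH2:9][NH2:6].CS(=O)(=O)[NH:4][CH2:3]C`. The step drawn here, read from left to right, is a transfer of two hydrogens from an amine borane to an imine. H9 leaves B9 and passes to C3, and H6 leaves N6 and passes to N4. New on the product side are the bonds H9-C3 and H6-N4; gone are B9-H9 and H6-N6. C3-N4 drops to a single bond. One product is the uncharged aminoborane, with two hydrogens on B9 and two on N6. The other is a sulfonamide, with H6 and an ethyl group on N4, whose C3 carries the former H9, one further hydrogen and the methyl group. All energies are electronic energies in the gas phase; one set of geometries, optimised at B3LYP-D3(BJ)/def2-SVP, serves both levels; a reaction energy is the difference between the separate, relaxed molecules of the two sides. From B3LYP-D3(BJ)/def2-SVP to B3LYP-D3(BJ)/def2-TZVP this step's reaction energy goes from -31.6 kcal/mol to -30.5 kcal/mol, a shift of +1.1 kcal/mol. In this class, with 127 steps counted, the median shift is +1.1 kcal/mol, with eight of ten between +0.5 kcal/mol and +1.8 kcal/mol; this step, one of those counted, lies inside that span. For a further step in this class, add 1.1 kcal/mol to the value at B3LYP-D3(BJ)/def2-SVP, and the result estimates that step's reaction energy at B3LYP-D3(BJ)/def2-TZVP, give or take 0.7 kcal/mol, as far as that span reaches from the median; it is the shift's spread that the margin measures: how near either level comes to the true value is another matter. Worked on this step, -31.6 kcal/mol plus 1.1 kcal/mol makes -30.5 kcal/mol: the value at B3LYP-D3(BJ)/def2-TZVP, to the tenth.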